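The bonds to be made and broken are read from the drawn reaction, `C/[CH:4]=[CH:6]\[NH:9]C>>C[C@@H:4]1[CH-:6][N@@H+:9]1C`. The class of this step gathers steps that start from one molecule, drawn from a public data set and recomputed alike, in each of which, as here, a carbon-nitrogen bond forms and a carbon-carbon double bond becomes a single bond. Membership goes by the changing bonds and by which of them share an atom, not by what else the molecule bears; the largest member has 10 non-hydrogen atoms. Of the bonds in this step, N9-C4 is the one that forms, C4-C6 drops to a single bond, and none is drawn as breaking. The reactant is an open-chain secondary enamine with five non-hydrogen atoms and no formal charge. C4 and C6 are the two carbons of its double bond, and each bears one hydrogen. C4 also carries a methyl group, while C6 carries the nitrogen N9, which bears one hydrogen and a second methyl group. The methyl group on C4 and the nitrogen on C6 are drawn on the same side of the double bond, the Z arrangement. In the reactant, C6 stands between N9 and C4, so the bond that forms closes a ring of three atoms. The product has an aziridine skeleton made up of C4, C6 and N9. N9 keeps its hydrogen and its methyl group and now bears a formal positive charge, and C6, with its one hydrogen, has a formal negative charge. C4 and N9 are both drawn with a defined configuration. Electronic energies in the gas phase, barriers from the minimum at the reactant end of the path; both levels on geometries from B3LYP-D3(BJ)/def2-SVP. Between B3LYP-D3(BJ)/def2-SVP and ωB97M-V/def2-TZVP this step's barrier moves by -1.7 kcal/mol: from 79.2 kcal/mol to 77.5 kcal/mol. Eight of ten of the 96 steps of its class computed alike show a move between -3.4 kcal/mol and +2.8 kcal/mol, with a median of -0.5 kcal/mol: this step lies inside that span. The class's median move is small, -0.5 kcal/mol, so it is the allowance that counts; take the barrier at B3LYP-D3(BJ)/def2-SVP of a next step computed alike and add the median of its class; the barrier at ωB97M-V/def2-TZVP should lie within 3.3 kcal/mol of that: in the class itself that held for eight of ten or more of the steps. This step's own barriers, 79.2 kcal/mol at B3LYP-D3(BJ)/def2-SVP and 77.5 kcal/mol at ωB97M-V/def2-TZVP, differ by 1.7 kcal/mol; once the median is added the distance is 1.2 kcal/mol (the sum: 78.7 kcal/mol): within the allowance. This step belongs to the 96 steps counted.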